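`C[C:6]1=[CH:5][CH:4]=[CH:9]C1.FC(F)C[CH:8]=[O:1]`

Two five-membered rings carry a different group on the same carbon, C6: a methyl group in `CC1=CC=CC1` and a chlorine in `ClC1=CC=CC1`. Each ring meets the aldehyde `O=CCC(F)F`, as drawn for the methyl member in `C[C:6]1=[CH:5][CH:4]=[CH:9]C1.FC(F)C[CH:8]=[O:1]>>C[C@:6]12C[C@H:9]([CH:4]=[CH:5]1)[C@H:8](CC(F)F)[O:1]2` and for the chloro member in `Cl[C:6]1=[CH:5][CH:4]=[CH:9]C1.FC(F)C[CH:8]=[O:1]>>FC(F)C[C@@H:8]1[C@H:9]2C[C@:6](Cl)([CH:5]=[CH:4]2)[O:1]1`. Two bonds form, C9-C8 and C6-O1. The varied group sits on an atom that gains a bond, while C9, at the other end of the diene, carries a hydrogen. In the same step C8-O1, C5-C6 and C4-C9 drop to single bonds and C4-C5 rises to a double bond.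

Which group should give the lower barrier? The forecaster reasoned that the diene would supply the electrons to the aldehyde. It expected the carbon-carbon bond to run ahead of the oxygen closure and positive character to build over C6, C5 and C4. A methyl group should raise the energy of the diene and stabilise that positive character. A chlorine might help through its lone pairs, but its inductive withdrawal should offset that help. The forecaster thought that those lone pairs would also repel the incoming oxygen. The forecaster concluded that the methyl member would have the lower barrier, and it guessed a size for the gap.

Unless something else is named, barriers are counted from the separated molecules and given in electronic energy, in the gas phase, at ωB97M-V/def2-TZVP//B3LYP-D3(BJ)/def2-SVP. The blind forecast that the methyl member would have the lower barrier holds: the barrier in electronic energy above the separated molecules at ωB97M-V/def2-TZVP//B3LYP-D3(BJ)/def2-SVP in the gas phase for the methyl member, 14.5 kcal/mol, is lower than that for the chloro member, 18.9 kcal/mol. As to the size of the gap, the blind forecast of 2.5 kcal/mol for the gap by which the methyl member would lie below the other, both barriers taken in electronic energy above the separated molecules at ωB97M-V/def2-TZVP//B3LYP-D3(BJ)/def2-SVP in the gas phase, came out 1.9 kcal/mol too small, which counts as a hit. In the calculation, the barrier in electronic energy above the separated molecules at ωB97M-V/def2-TZVP//B3LYP-D3(BJ)/def2-SVP in the gas phase of the chloro member lies 4.4 kcal/mol above that of the methyl member.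

At the transition state of each member the reacting atoms form a ring of six atoms, in an endo arrangement. How far have the two new bonds come there? For that question, by bond order is meant the Wiberg bond order in the IAO basis, at B3LYP-D3(BJ)/def2-SVP. The varied group stands on C6. The bond to ask about is C6-O1, beside C9-C8. At the transition state of the methyl member, C9-C8 is further along than C6-O1, and C9-C8 is further along than C6-O1 at the transition state of the chloro member. The two members are about the same in the mean share of their change in bond order that the two forming bonds have made, the share of its change in bond order that C9-C8 has made, the share of its change in bond order that C6-O1 has made and the synchronicity, all at the transition state. Along the path, the transition state is central in both members.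

Where does the step end? At the end of the step, the reaction energy in electronic energy between the separate, relaxed molecules of the two sides at ωB97M-V/def2-TZVP//B3LYP-D3(BJ)/def2-SVP in the gas phase for the methyl member, -16.8 kcal/mol, is lower than that for the chloro member, -14.8 kcal/mol.

A second pair of barriers stands beside the first: the barrier in electronic energy above the separated molecules at B3LYP-D3(BJ)/def2-SVP in the gas phase for the methyl member, 11.5 kcal/mol, is lower than that for the chloro member, 14.3 kcal/mol.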